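`CCC(=O)/[CH:1]=[CH:4]/[O:5][CH2:2][C:3]#[CH:8]>>CCC(=O)[C@@H:1]([CH:8]=[C:3]=[CH2:2])[CH:4]=[O:5]` is the propanoyl member, and `c1ccc(O/[CH:1]=[CH:4]/[O:5][CH2:2][C:3]#[CH:8])cc1>>c1ccc(O[C@@H:1]([CH:8]=[C:3]=[CH2:2])[CH:4]=[O:5])cc1` is the phenoxy member. Each of the two reactions drawn here, read from left to right, is a propargyl Claisen-type [3,3]-sigmatropic rearrangement to an allene.

The single change between the two structures is the group on C1: the propanoyl member carries a propanoyl group, attached through its carbonyl carbon, and the phenoxy member carries a phenoxy group, attached through its ether oxygen. This group sits directly on an atom that gains a bond in the step. Everything else in the two reactants is the same. Each is a propargyl vinyl ether in which C1 is double-bonded to C4 and C4 carries O5. O5 is linked to the methylene carbon C2, and C2 to C3, which is triple-bonded to the terminal carbon C8. In both reactions, C1-C8 forms and O5-C2 breaks. C4-O5 rises to a double bond, C2-C3 rises to a double bond, C1-C4 drops to a single bond, and C3-C8 drops from a triple to a double bond. Each product has an allene chain, C8, C3 and C2, on C1, and C4 and O5 are now an aldehyde group on C1. The varied group stays on C1, giving a ketone carbonyl beside the aldehyde in the propanoyl member and an aryl ether oxygen beside it in the phenoxy member.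

Both members' barriers are counted from the reactant at its lowest located minimum; both media use one set of geometries, optimised in the gas phase; every barrier below is an electronic energy at B3LYP-D3(BJ)/def2-SVP; at 1.0 kcal/mol or less a gap counts as too close to call. In the gas phase one finds a barrier of 30.6 kcal/mol for the propanoyl member and of 24.0 kcal/mol for the phenoxy member: the phenoxy member has the lower barrier, by 6.6 kcal/mol. The propanoyl member comes to a barrier of 30.7 kcal/mol in a conductor-like polarizable continuum model of toluene, the phenoxy member to one of 24.4 kcal/mol, a gap of 6.3 kcal/mol with the phenoxy member as the lower. Between the gas phase and the conductor-like model of toluene the two barriers move by +0.1 kcal/mol (the propanoyl member) and +0.4 kcal/mol (the phenoxy member); the gap between the two, counted as the phenoxy member's barrier less the propanoyl member's, changes from -6.6 kcal/mol to -6.3 kcal/mol, by 0.3 kcal/mol. Taking the counted pairs of the class together, 79 pairs of 54 reactions, a barrier's move has a median size of 0.3 kcal/mol, a gap's move one of 0.2 kcal/mol, and eight of ten gaps move by no more than 0.3 kcal/mol; among the 64 pairs with a called gap in the gas phase the order is the same in the conductor-like model of toluene for 64, the other way round for none and too close to call for none; this pair is among those counted. Turning to a further pair of the class, the gap in the conductor-like model of toluene is usually found within 0.3 kcal/mol of the gap in the gas phase; a barrier by itself moves by 0.3 kcal/mol in the median, more than a gap (0.2 kcal/mol) but less than twice as far; how true the continuum model is lies outside these numbers. Here the gap moves by 0.3 kcal/mol, which is within the allowance of 0.3 kcal/mol; the order of the two holds, with the phenoxy member the lower in the gas phase as in the conductor-like model of toluene.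

How often such an estimate holds was counted on some computed cases of the class; for further cases it may hold less often.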